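`COC(OC)[C@H:2]1[CH:7]=[N:5][CH2:1]1`

A dimethoxymethyl group stands on C2, and it is the one substituent on the ring; its central carbon bears a hydrogen and two methoxy groups. The reaction as drawn is `COC(OC)[C@H:2]1[CH:7]=[N:5][CH2:1]1>>COC(OC)/[CH:2]=[CH:7]\[N:5]=[CH2:1]`. The step drawn here, read from left to right, is a four-electron ring opening of a 1-azetine.

The reactant, `COC(OC)[C@H:2]1[CH:7]=[N:5][CH2:1]1`, has a ring of four atoms. Going round it, they are C2, C7, N5 and C1, and C1 is joined back to C2. The ring holds one double bond, between C7 and N5. C7 carries one hydrogen and N5 carries none. C1 is a methylene carbon, bonded to N5 on one side and to C2 on the other. C2 is the one stereocentre as drawn: it bears a hydrogen, the dimethoxymethyl group and its two ring neighbours, C7 and C1. The substituent is therefore attached directly to one end of the bond that is about to break.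

Four bonds change, all of them among the ring atoms. The C2-C1 bond breaks, and it is the one bond broken; no new connection between atoms forms. C2-C7 rises to a double bond. N5-C1 also rises to a double bond. C7-N5 drops to a single bond. The dimethoxymethyl group stays on C2, and none of its own bonds is on the list of changes.

The product, `COC(OC)/[CH:2]=[CH:7]\[N:5]=[CH2:1]`, is an open chain with two new double bonds, and C1 is now a methylene end on nitrogen. The new double bond at C2 is drawn cis, with the dimethoxymethyl group and N5 on the same side, and C2 is no longer a stereocentre.

Both barriers count from the reactant at its lowest located minimum, at B3LYP-D3(BJ)/def2-SVP in the gas phase, with geometries and harmonic frequencies of that level; in this class one molecule passes through the saddle point. Vibrations keep half a quantum each even at absolute zero: the zero-point energy; its change on the way to the saddle point goes into the barrier. 37.0 kcal/mol in electronic energy, 35.3 kcal/mol with zero-point energy: a correction of -1.7 kcal/mol. In the 329 reactions counted for this class the median correction is -1.8 kcal/mol, four in five from -2.1 kcal/mol to -1.5 kcal/mol. For a further reaction of the class: its electronic barrier less 1.8 kcal/mol, margin 0.3 kcal/mol: enough in at least four of five counted reactions. Here: 37.0 kcal/mol less 1.8 kcal/mol leaves 35.2 kcal/mol, against 35.3 kcal/mol computed: 0.1 kcal/mol apart, inside the margin.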